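`C[C:6](C)([CH2:7]CC#N)[N+:5](=[O:1])[O-:4]`

What does the drawing actually show? C6 carries two methyl groups, the nitro group through N5, and C7, and it holds no hydrogen of its own. C7 is a methylene carbon: it bears H7 and one further hydrogen, and its chain runs on through a second methylene to the cyano group. In the nitro group, N5 has the formal positive charge, O1 is double-bonded to N5, and O4 is singly bonded to N5 and has the formal negative charge. H7 sits on the carbon next to the one that carries N5.

The reaction as drawn is `C[C:6](C)([CH2:7]CC#N)[N+:5](=[O:1])[O-:4]>>C[C:6](C)=[CH:7]CC#N.[N:5](=[O:1])[OH:4]`. The step drawn here, read from left to right, is a five-centre loss of nitrous acid from a nitroalkane. Read from the two sides, two bonds break and one forms: C6-N5 breaks, H7-C7 breaks, H7-O4 forms. C7-C6 rises to a double bond, and N5, O1, O4 and H7 leave as one molecule. The drawing gives only the two ends of the path. What lies between them has to come from the calculation, and every claim there deserves a check.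

The setting, unless another is named: electronic energy, B3LYP-D3(BJ)/def2-SVP, the gas phase, with a barrier measured from the minimum at the reactant end of the path. Bond orders are Wiberg bond orders in the IAO basis.

Take H7, the atom in transit: where does it stand between C7 and O4, and what has become of C6-N5? In the calculation, 75% of the way along the stretch of the path in which the bonds change, the electronic energy at B3LYP-D3(BJ)/def2-SVP in the gas phase lies 41.7 kcal/mol above the minimum at the reactant end of the path; H7-O4 measures 1.30 Å (bond order 0.37), H7-C7 measures 1.32 Å (0.47), C6-N5 measures 2.28 Å (0.22).

And where is the transition state itself? 77% of the stretch of the path in which the bonds change lies before the transition state. How high does it stand? The calculation gives a barrier of 41.9 kcal/mol above the minimum at the reactant end of the path, in electronic energy at B3LYP-D3(BJ)/def2-SVP in the gas phase. Beside it stands a barrier of 44.8 kcal/mol above the minimum at the reactant end of the path, in electronic energy at ωB97M-V/def2-TZVP//B3LYP-D3(BJ)/def2-SVP in the gas phase. How far have the bond changes come there? Judged by how far the bond changes have come at the transition state, 63% on average (under 40% early, over 60% late), the transition state is late; the per cent of the stretch says where it lies on the way, which is another measure. Does either bond at H7 run ahead at that point? H7-C7 and H7-O4 are about equally far along at the transition state.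

And along the whole path, do H7-C7 and H7-O4 move as a pair or one after the other? Along the path H7-C7 and H7-O4 change together. At which point does each of them reach the middle of its change? H7-C7 reaches half of its change at 75% of the stretch of the path in which the bonds change, and H7-O4 reaches half of its change at 76% of that stretch. What about C6-N5? C6-N5 reaches half of its change at 57% of that stretch.

What is left of H7-C7 and C6-N5 on the far side of the summit, and how firm is H7-O4? On the computed path, 99% of the way along the stretch of the path in which the bonds change, the electronic energy at B3LYP-D3(BJ)/def2-SVP in the gas phase lies 31.6 kcal/mol above the minimum at the reactant end of the path; H7-O4 measures 0.99 Å (bond order 0.75), H7-C7 measures 1.82 Å (0.08), C6-N5 measures 2.40 Å (0.05). The point at 99% of that stretch is not the path's end: its energy stands 12.0 kcal/mol above the minimum at the product end of the path. The whole step comes out with a 19.6 kcal/mol reaction energy between the minima at the two ends of the path, in electronic energy at B3LYP-D3(BJ)/def2-SVP in the gas phase.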